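The methyl member: `C[N:9]=[N+:7]=[N-:3].C[C:2]([N+](=O)[O-])=[CH2:4]>>C[N:9]1[N:7]=[N:3][CH2:4][C@:2]1(C)[N+](=O)[O-]`. The isopropyl member: `CC(C)[N:9]=[N+:7]=[N-:3].C[C:2]([N+](=O)[O-])=[CH2:4]>>CC(C)[N:9]1[N:7]=[N:3][CH2:4][C@:2]1(C)[N+](=O)[O-]`. Taken from left to right as drawn, the one reaction is a 1,3-dipolar cycloaddition of an azide to an alkene and so is the other.

The methyl member and the isopropyl member share one alkene on the left-hand side, `C[C:2]([N+](=O)[O-])=[CH2:4]`, in which a double bond joins C2, the carbon bearing the nitro group, to the methylene end C4. Beside it stands the azide, a chain of three nitrogens N9, N7 and N3, drawn with double bonds N9-N7 and N7-N3, a formal positive charge on N7 and a formal negative charge on N3. The right-hand side of each reaction is one molecule, a five-membered ring of N9, N7, N3, C4 and C2. This ring has two bonds that the left-hand side has not: N9-C2 and N3-C4. No bond is gone outright: N9-N7 drops to a single bond, and so does C2-C4. The formal charges on N7 and N3 are gone. The one group that is changed is the group on N9: a methyl group in the methyl member, an isopropyl group in the isopropyl member. On the left-hand side it sits directly on N9, the azide's end atom, and N9 is an atom whose bonds change. On the right-hand side it sits on the same atom, now a ring nitrogen bonded to C2 and N7.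

The same structures, those optimised at B3LYP-D3(BJ)/def2-SVP, are used at both levels; for both members the reaction energy is taken between the separate, relaxed molecules of the two sides, right-hand side less left-hand side; gas phase and electronic energy are common to the four reaction energies; lower means more negative or less positive, and a lower member is named only where the two differ by more than 1.0 kcal/mol. At M06-2X/def2-TZVP the reaction energy of the methyl member is -29.5 kcal/mol and that of the isopropyl member -28.2 kcal/mol; the difference comes to 1.3 kcal/mol, and the lower value belongs to the methyl member. Taken at ωB97M-V/def2-TZVP, the reaction energy is -32.9 kcal/mol in the methyl member's case and -31.9 kcal/mol in the isopropyl member's, 1.0 kcal/mol from each other: no lower member is named. On paper, the isopropyl member's reaction forwards and the methyl member's backwards add up to an exchange, whose energy is the isopropyl member's reaction energy less the methyl member's. The methyl member's reaction energy shifts by -3.4 kcal/mol between M06-2X/def2-TZVP and ωB97M-V/def2-TZVP; the isopropyl member's shifts by -3.7 kcal/mol; that takes the difference from +1.3 kcal/mol to +1.0 kcal/mol: a change of 0.3 kcal/mol. For 490 pairs from 505 reactions of the class, one reaction energy shifts by 3.4 kcal/mol and a pair's difference by 0.2 kcal/mol (median sizes); in eight pairs out of ten the difference changes by 0.4 kcal/mol at most; for the 333 pairs that can be ranked at M06-2X/def2-TZVP, the ranking at ωB97M-V/def2-TZVP is the same in 317, reversed in none and too close to call in 16; this pair is part of that count. For a pair of the class that was not counted, no correction is applied: the difference at M06-2X/def2-TZVP is taken over at ωB97M-V/def2-TZVP, and eight times out of ten that misses by 0.4 kcal/mol or less; the lower member stays the lower in 317 of 333 pairs that can be ranked; one reaction energy alone shifts by 3.4 kcal/mol in the median, at least double the 0.2 kcal/mol of a difference; the accuracy of either level is not what these counts test. This pair's own difference changes by 0.3 kcal/mol between the two settings, within the rule's 0.4 kcal/mol; the methyl member lies lower at M06-2X/def2-TZVP, while at ωB97M-V/def2-TZVP no lower member can be named.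

How often such an estimate holds was counted on some computed cases of the class; for further cases it may hold less often.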